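`C=[C:7]1C(=O)[NH:9][C:3]1=[CH2:5]>>C=[C:7]1C(=O)[NH+:9]=[C-:3][CH2:5]1` Which has come furthest at the transition state: the new bond from the exocyclic methylene carbon beside the ring nitrogen to the neighbouring ring carbon, or the ring bond that opens?

The reactant `C=[C:7]1C(=O)[NH:9][C:3]1=[CH2:5]` is a four-membered lactam with two exocyclic methylene groups on adjacent ring carbons. The product `C=[C:7]1C(=O)[NH+:9]=[C-:3][CH2:5]1` is a five-membered ring drawn with a carbanion next to an iminium nitrogen. C7-C5 forms and C3-C7 breaks.

The Wiberg bond orders (IAO basis, at B3LYP-D3(BJ)/def2-SVP) of the bonds that change, each at the reactant end of the path, at the transition state and at the product end: C7-C5 0.01, 0.54, 1.00; C3-C7 1.02, 0.67, 0.02; N9-C3 1.06, 0.95, 1.53; C3-C5 1.82, 1.35, 1.05.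

C7-C5 joins the methylene carbon to the ring carbon that keeps its own methylene group and sits beside the carbonyl group, whereas C3-C7 is the ring bond between the two methylene-bearing carbons; of the bonds that form or break, C7-C5, which forms, has come furthest at the transition state, 53% of its change in bond order, and C3-C7, which breaks, least, 34%.

Again reactant end, transition state, product end of the path: the labelled atoms' IAO charges, at B3LYP-D3(BJ)/def2-SVP, in e: N9 -0.32, -0.38, -0.22; C3 0.12, -0.13, -0.14; C7 -0.05, -0.01, -0.06; C5 -0.37, -0.14, -0.28.

C5 is the methylene carbon that is exocyclic in the lactam and a ring member in the product, and C5 is more positive at the transition state than at either end of the path: by 0.23 e than at the reactant end, by 0.14 e than at the product end. C3 is the ring carbon attached to nitrogen, drawn neutral in the lactam and as the carbanion in the product; in the calculation, on the way to the transition state C3 has become more negative by 0.25 e: the largest such shift among the labelled atoms.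

Added up over the changing bonds that end at one atom, the Wiberg orders at the reactant end of the path, at the transition state and at the product end come to: C5 (C7-C5 and C3-C5): 1.83, 1.89, 2.05, at the transition state neither lowest nor highest by as much as 0.10; C3 (C3-C7, N9-C3 and C3-C5): 3.90, 2.97, 2.60, at the transition state neither lowest nor highest by as much as 0.10.

Of every 100 labelled carbon and hydrogen atoms, in the steps computed for this set as this one was, that have two or more changing bonds and are more positive at the transition state than at either end of the path, the sum of these bonds' orders is lowest at the transition state, by 0.10 or more against both ends, in 84, neither lowest nor highest by that much in 15, and highest in 1; C5 is one of the 15 in which it is neither.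

For this ring enlargement of the lactam the calculation gives a barrier of 74.1 kcal/mol in electronic energy above the minimum at the reactant end of the path at ωB97M-V/def2-TZVP//B3LYP-D3(BJ)/def2-SVP in the gas phase.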